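`[NH:3]([c:2]1c(csc1C(=O)OC)C)[C:7](=[O:6])[c:5]1[cH:1]cc(cc1)C(C)(C)C`

What stays the same on both sides of the step is every bond: the thiophene ring with its methyl ester and ring methyl, the tert-butylphenyl ring, and the amide linking them through C2-N3 and C7-C5. The molecule is `[NH:3]([c:2]1c(csc1C(=O)OC)C)[C:7](=[O:6])[c:5]1[cH:1]cc(cc1)C(C)(C)C`. A sound answer first reads off the moving part, C7-N3, which joins the carbonyl carbon C7 to the nitrogen N3 carrying H3. The motion is a rotation around the carbon-nitrogen bond of an N-aryl amide. A forecast comes first, then the calculation. The neural network potential OrbMol v2 provided both energies and geometries.

The forecast was made from the drawing, the type of step and a note on the start, with no number in view. The forecaster took C7-N3 for an amide bond with partial double-bond character and its planar forms for the ends of the step. The start was judged comfortable, with the thiophene and the benzoyl ring far apart and an internal hydrogen bond from H3 to the ester carbonyl holding the thiophene in the amide plane. At the end, the forecaster reasoned, the thiophene faced the tert-butylphenyl ring, and the methyl and ester groups flanking C2 forced it to twist away, weakening that hydrogen bond and the conjugation, with only a little regained from stacking; the end was therefore placed above the start. The saddle point was pictured as losing the nitrogen lone pair's donation into the carbonyl, with nitrogen pyramidalising and C7-N3 stretching toward a single-bond value. Aryl groups on nitrogen and carbon were thought to bring the barrier beneath that of simple amides, while the strained hydrogen bond added some cost back.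

OrbMol v2 aims to copy ωB97M-V/def2-TZVPD. Its results follow. Counting starts at the starting minimum, in gas-phase electronic energy. The calculation locates a saddle point 12.3 kcal/mol above the start. A single initial conformer stands behind the barrier. For the barrier the forecast was 17.0 kcal/mol, 4.7 kcal/mol too high. The step ends 3.6 kcal/mol above its start. The step also has a return barrier of 8.7 kcal/mol. For end minus start the forecast stood at 5.0 kcal/mol, 1.4 kcal/mol too high.

In the starting form C2 stands on the side of O6, and in the final form H3 does. At the top of the barrier C2 and H3 straddle the carbonyl plane and lean toward O6. Only one of the two ways over the top was followed. The torsion O6-C7-N3-H3 reads 58° at the top of the barrier, against about 150° in the starting form and about 25° in the final form. The torsion O6-C7-N3-C2 is about 5° in the starting form, -76° at the top of the barrier and about -170° in the final form. At the top of the barrier the total of the bond angles around N3 comes to about 345°; it is 352° in the starting form and 358° in the final form. C7-O6 passes from 1.21 Å in the starting form to 1.20 Å at the top of the barrier and to 1.21 Å in the final form. C7-C5 runs from 1.50 Å in the starting form to 1.49 Å at the top of the barrier and to 1.49 Å in the final form. The group joined through C2-N3 turns as well. C7-C5 turns as well on the way. At the top of the barrier the departure from flat about C7-C5 comes to about 5°; it is about 20° in the starting form and about 35° in the final form. C7-N3 goes from 1.38 Å in the starting form to 1.44 Å at the top of the barrier and to 1.38 Å in the final form. For the axis at the saddle point the forecast was 1.43 Å, 0.01 Å too short.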